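`CCOC(=O)/[C:6]([CH3:4])=[CH:7]/[C:8](C)=[O:9]`

Notes for later on this step. Start from the drawing. C6 carries the ester group and the methyl carbon C4, and a double bond joins C6 to C7. C7 carries one hydrogen and links on to C8. C8 bears a second methyl group and the carbonyl oxygen O9. Drawn out, the step is `CCOC(=O)/[C:6]([CH3:4])=[CH:7]/[C:8](C)=[O:9]>>CCOC(=O)[C:6](=[CH2:4])/[CH:7]=[C:8](/C)[OH:9]`.

The step drawn here, read from left to right, is a [1,5] sigmatropic shift of hydrogen from a methyl group, cis to the carbonyl group, to the oxygen of an enone or enal, giving a dienol.

H4 leaves C4 and ends up on O9, so H4-C4 breaks and H4-O9 forms. Along the chain, C4-C6 rises to a double bond, C6-C7 drops to a single bond, C7-C8 rises to a double bond and C8-O9 drops to a single bond.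

What would one expect from this? The forecaster reasoned that a ketone going to an enol traded a carbon-oxygen double bond for a carbon-carbon double bond plus an oxygen-hydrogen bond. It expected the new diene and the cross-conjugated ester to give the product some compensation. It also reasoned that the reactant already had full conjugation of ester, alkene and ketone. The enol side should therefore lie above the keto side. For the climb, the forecaster argued that the hydrogen had to pass between two poorly aligned ends. It expected the forming oxygen-hydrogen bond to repay the breaking carbon-hydrogen bond only in part. Oxygen at the receiving end should help somewhat, and the uphill balance should push the other way.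

Now the numbers, and first the convention. Unless something else is named, an energy here is an electronic energy at ωB97M-V/def2-TZVP on geometries from B3LYP-D3(BJ)/def2-SVP in the gas phase and a barrier is counted from the reactant at its lowest located minimum. The calculation gives a barrier of 31.8 kcal/mol in electronic energy above the reactant at its lowest located minimum at ωB97M-V/def2-TZVP//B3LYP-D3(BJ)/def2-SVP in the gas phase. On the height of the climb, the blind forecast of 33.0 kcal/mol for the barrier in electronic energy above the reactant at its lowest located minimum at ωB97M-V/def2-TZVP//B3LYP-D3(BJ)/def2-SVP in the gas phase was 1.2 kcal/mol too high, which counts as a hit.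

Where does the count start? The path has a minimum at its reactant end, a starting point of its own, and from there the computed figure is a barrier of 31.8 kcal/mol in electronic energy above the minimum at the reactant end of the path at ωB97M-V/def2-TZVP//B3LYP-D3(BJ)/def2-SVP in the gas phase.

Next, the same geometries under other levels. The barrier in electronic energy above the reactant at its lowest located minimum in the gas phase, always with the saddle point and the minima on both sides as optimised at B3LYP-D3(BJ)/def2-SVP, comes to 28.9 kcal/mol at B3LYP-D3(BJ)/def2-SVP, 32.5 kcal/mol at B3LYP-D3(BJ)/6-31G(d), 31.2 kcal/mol at M06-2X/def2-TZVP, 32.3 kcal/mol at ωB97X-D/6-311+G(d,p) and 31.8 kcal/mol at ωB97M-V/def2-TZVP. Taking the shifts one at a time, set against B3LYP-D3(BJ)/def2-SVP, B3LYP-D3(BJ)/6-31G(d)//B3LYP-D3(BJ)/def2-SVP raises the barrier, counted from the reactant at its lowest located minimum, by 3.6 kcal/mol; both barriers are in electronic energy in the gas phase. Next, set against B3LYP-D3(BJ)/def2-SVP, M06-2X/def2-TZVP//B3LYP-D3(BJ)/def2-SVP raises the barrier, counted from the reactant at its lowest located minimum, by 2.3 kcal/mol; both barriers are in electronic energy in the gas phase. Likewise, set against B3LYP-D3(BJ)/def2-SVP, ωB97X-D/6-311+G(d,p)//B3LYP-D3(BJ)/def2-SVP raises the barrier, counted from the reactant at its lowest located minimum, by 3.4 kcal/mol; both barriers are in electronic energy in the gas phase.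

Continuum solvent comes last. Going from the gas phase to a conductor-like polarizable continuum model of acetonitrile at B3LYP-D3(BJ)/def2-SVP, in electronic energy, raises the barrier, counted from the reactant at its lowest located minimum, by 1.1 kcal/mol. Staying with that solvent, going from the gas phase to the SMD (solvation model based on density) continuum model of acetonitrile at B3LYP-D3(BJ)/def2-SVP, in electronic energy, moves the barrier, counted from the reactant at its lowest located minimum, by 1.0 kcal/mol: the two values count as about the same. Changing the solvent, going from the gas phase to a conductor-like polarizable continuum model of toluene at B3LYP-D3(BJ)/def2-SVP, in electronic energy, moves the barrier, counted from the reactant at its lowest located minimum, by 0.6 kcal/mol: the two values count as about the same. With the second model, going from the gas phase to the SMD (solvation model based on density) continuum model of toluene at B3LYP-D3(BJ)/def2-SVP, in electronic energy, moves the barrier, counted from the reactant at its lowest located minimum, by 0.6 kcal/mol: the two values count as about the same.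

Last, where the step leads: the dienol. The step has a reaction energy that comes to 6.2 kcal/mol in electronic energy between the reactant and the product, each at its lowest located minimum at ωB97M-V/def2-TZVP//B3LYP-D3(BJ)/def2-SVP in the gas phase. The blind forecast of 12.0 kcal/mol for the reaction energy in electronic energy between the reactant and the product, each at its lowest located minimum at ωB97M-V/def2-TZVP//B3LYP-D3(BJ)/def2-SVP in the gas phase was 5.8 kcal/mol too high. The path shows a reaction energy that comes to 9.9 kcal/mol in electronic energy between the minima at the two ends of the path at ωB97M-V/def2-TZVP//B3LYP-D3(BJ)/def2-SVP in the gas phase. It also shows a reaction energy that comes to 10.7 kcal/mol in electronic energy between the minima at the two ends of the path at B3LYP-D3(BJ)/def2-SVP in the gas phase.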